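In `N[C:9](O)=[CH2:2].C[CH2:7][CH2:1]N>>C/[CH:7]=[CH:1]/N.N[CH:9](O)[CH3:2]`, the bonds to be made are C9-H7 and C2-H1, and the bonds to be broken are H7-C7 and H1-C1. What is called its class here: steps of two public data sets, computed anew, whose bonds form, break and change in order between the same elements and in the same pattern as this one's. The molecule that takes up two hydrogen atoms is a two-carbon alkene. Its C9 carries an amino group and a hydroxyl group and has no hydrogen of its own, and its C2 is a terminal methylene carbon with no other substituent. The molecule that gives up two hydrogen atoms is propylamine, an open chain of three carbons. C1 is the carbon that bears the amino group, and it holds two hydrogen atoms, one of them H1. C7 is the neighbouring methylene carbon, which holds H7 and one further hydrogen atom and is bonded to the terminal methyl group. Neither molecule bears a formal charge. The two hydrogen atoms leave neighbouring carbons of the amine and arrive on the two carbons of the alkene: H7 passes from C7 to C9, and H1 passes from C1 to C2. At the saddle point the reacting atoms C9, H7, C7, C1, H1 and C2 form a ring of six atoms. C1-C7 rises to a double bond, and C9-C2 drops to a single bond. The new double bond belongs to a three-carbon enamine, drawn trans, with its amino group on C1 and its methyl group on C7. The other product is a two-carbon amino alcohol, in which C9 now bears the former H7 and C2 is a methyl carbon bearing the former H1. Electronic energies in the gas phase, barriers from the separated molecules; both levels on geometries from B3LYP-D3(BJ)/def2-SVP. 61.1 kcal/mol at M06-2X/def2-TZVP, 61.3 kcal/mol at ωB97M-V/def2-TZVP: this step's barrier moves by +0.2 kcal/mol between the two. Of its class 71 steps are computed alike: for them that move has a median of +0.4 kcal/mol, and eight of ten lie between -0.2 kcal/mol and +1.1 kcal/mol: this step lies inside that span. The class's median move, +0.4 kcal/mol, is small: what counts on a next step of this class computed alike is the allowance: the barrier at M06-2X/def2-TZVP with the median added came within 0.7 kcal/mol of the barrier at ωB97M-V/def2-TZVP in eight of ten or more of these steps. For this step too the sum came within the allowance: 61.5 kcal/mol, 0.2 kcal/mol from its barrier at ωB97M-V/def2-TZVP; with nothing added the two barriers lie 0.2 kcal/mol apart; this step is one of the 71 steps counted.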